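Bonds to track, read from `C[C@H:2]1[CH2:6][C:4](c2ccc([N+](=O)[O-])cc2)=[N:8]1>>C/[CH:2]=[N:8]/[C:4](c1ccc([N+](=O)[O-])cc1)=[CH2:6]`: C6-C2 breaks, C6-C4 rises to a double bond, N8-C2 rises to a double bond, and C4-N8 drops to a single bond.

The step drawn here, read from left to right, is a four-electron ring opening of a 1-azetine.

The left-hand molecule is a four-membered ring with one nitrogen in it. Going round the ring: C6 is bonded to both C2 and C4, and N8 is bonded to both as well, with the drawn double bond on the C4 side. Now the groups. C2 carries a methyl group and one hydrogen, C6 is a plain methylene, and C4 carries a benzene ring with a nitro group para to the point of attachment. N8 carries nothing. No hydrogen moves: C6 keeps two and C2 keeps one. Both substituents sit directly on reacting atoms, but none of their own bonds is on the list of changes. Only one bond breaks, and the other three change order.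

Open questions for me. How far has C6-C2 stretched at the saddle point? How far has its bond order moved by then, and where do the other three bonds stand? Does charge pile up on either end of the breaking bond? Where does the saddle point lie between the two ends of the path? How high is it, and where does the step end?

Length comes first. The stretch runs from a C6-C2 distance of 1.56 Å at the reactant end of the path to a C6-C2 distance of 2.11 Å at the transition state.

Bond orders next, and a note for later: by bond order is meant the Wiberg bond order in the IAO basis, by charge the IAO charge, at B3LYP-D3(BJ)/def2-SVP. The breaking bond stands at C6-C2 with a bond order of 0.57 at the transition state, and C6-C2 has made 45% of its change in bond order. The three others come out as C6-C4 with a bond order of 1.30, N8-C2 with a bond order of 1.33 and C4-N8 with a bond order of 1.50.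

Now the charge question, with C6 and C2 as the two atoms to watch. The calculation has C6 with a charge of -0.30 e at the reactant end of the path and C2 with a charge of 0.03 e. Then come C6 with a charge of -0.36 e at the transition state and C2 with a charge of 0.07 e.

And the position on the path? The saddle point is central, and along the path the bonds change in one stage.

That leaves the energies. What follows is electronic energy at ωB97M-V/def2-TZVP on geometries from B3LYP-D3(BJ)/def2-SVP in the gas phase wherever nothing else is named, with each barrier counted from the reactant at its lowest located minimum. The step has to pass a 34.6 kcal/mol barrier in electronic energy above the reactant at its lowest located minimum at ωB97M-V/def2-TZVP//B3LYP-D3(BJ)/def2-SVP in the gas phase. The open chain `C=C(/N=C/C)c1ccc([N+](=O)[O-])cc1` is where it ends, with a reaction energy in electronic energy between the separate, relaxed molecules of the two sides at ωB97M-V/def2-TZVP//B3LYP-D3(BJ)/def2-SVP in the gas phase that comes to -1.5 kcal/mol.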